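Bonds to make, reading `CC[C:5](C)=[N+:4]=[N-:6].CS[CH:8]=[CH2:1]>>CC[C@:5]1(C)[N:4]=[N:6][CH2:1][C@@H:8]1SC`: C5-C8 forms and N6-C1 forms. As drawn, from left to right, this step is a 1,3-dipolar cycloaddition of a diazo compound to an alkene.

On the other side of the ledger, C5-N4 drops to a single bond and C8-C1 drops to a single bond. The link between N4 and N6 is drawn double on both sides of the arrow. No atom leaves and no hydrogen moves: two molecules go in and one comes out.

Now the partners, atom by atom. The diazo compound is `CC[C:5](C)=[N+:4]=[N-:6]`. C5 is the diazo carbon; it carries a methyl group and an ethyl group, and its double bond runs to N4. N4 bears the formal plus charge, and N6, at the end of the chain, bears the formal minus charge. The alkene is `CS[CH:8]=[CH2:1]`, methyl vinyl sulfide. C8 carries one hydrogen and the methylthio group, with sulfur bound directly to it, and C1 is the methylene end with its two hydrogens. The two alkene carbons are therefore different, and the drawing pairs them off: C8 with the diazo carbon C5, and C1 with the terminal nitrogen N6.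

At the saddle point the reacting atoms form a ring of five atoms.

The product is `CC[C@:5]1(C)[N:4]=[N:6][CH2:1][C@@H:8]1SC`. New in it is a five-membered ring of three carbons and two nitrogens, and the formal charges are gone. C5 now bears the methyl group, the ethyl group, N4 and C8, and C8 keeps its hydrogen and the methylthio group. Both C5 and C8 are drawn as defined stereocentres.

The geometries come from B3LYP-D3(BJ)/def2-SVP; the barriers, electronic energies in the gas phase, count from the separated molecules. Between B3LYP/def2-SVP and B3LYP-D3(BJ)/def2-SVP this step's barrier moves by -9.5 kcal/mol: from 21.0 kcal/mol to 11.5 kcal/mol. Among the 633 steps of its class computed alike the median move is -8.4 kcal/mol; between -10.2 kcal/mol and -6.8 kcal/mol lie eight of ten: this step lies inside that span. Add the class's median to a barrier at B3LYP/def2-SVP: in eight of ten or more of these steps the sum lay within 1.8 kcal/mol of the barrier at B3LYP-D3(BJ)/def2-SVP; on a next step of the class allow for as much. Held against this step: the sum, 12.6 kcal/mol, lies 1.1 kcal/mol from the barrier at B3LYP-D3(BJ)/def2-SVP, 11.5 kcal/mol: inside the allowance.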